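Student: How near can somebody come to the transition state of this proton relay from the drawn structures alone?

Let us begin with what the forecaster could see. It had the two drawn molecules, the list of bonds that change, the level and the medium. It had no energy, no length and no bond order from the calculation. The whole step is `CC[N@@H+:3](O)[O-:7].N[OH:4]>>CC[N:3](O)[OH:7].N[OH:4]`. Partner A is `CC[N@H+:3]([O-:7])O`, which bears N3, H3 and O7, and partner B is `N[OH:4]`, which bears H4 and O4. In partner A the nitrogen N3 bears an ethyl group, a hydroxyl group, the hydrogen H3 and the negatively charged oxygen O7, and N3 itself is drawn with a positive charge. In the product that pair of formal charges is gone. H3 has left the nitrogen and O7 has a hydrogen, namely the former H4, which came from partner B. Four bonds take part. O4-H3 forms and O7-H4 forms. N3-H3 breaks and H4-O4 breaks. Partner B comes out with the same drawn structure that it went in with, having exchanged one hydrogen for the other.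

Now the reasoning. The forecaster thought of O7 as a strong base that would pull on H4 readily. It reasoned that O4 would take up H3 more willingly once H4 had started to leave it. The forecaster judged that the step should release a good deal of energy, since the separation of charge is destroyed. It also expected the two molecules to cling to one another before reacting. From this the forecaster concluded that the barrier should be small, and that the transition state should be early. The breaking bonds were expected to be stretched only a little there, so H4 would still sit close to O4. The forecaster assumed that H3 would still be closer to N3 than to O4.

We turn to the optimised saddle point, beginning with the new bond from O4. There the geometry has O4-H3 measuring 1.40 Å at the transition state. The forecast of 1.35 Å for O4-H3 is 0.05 Å shorter than the calculated value and counts as a hit. The other bond of that oxygen starts as H4-O4 measuring 1.00 Å at the reactant end of the path, and the saddle point shows H4-O4 measuring 1.33 Å at the transition state. On this length, the forecast of 1.15 Å for H4-O4 is 0.18 Å shorter than the calculated value.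

How far have the four bonds come? A word on the yardstick: the bond orders are of Wiberg's kind, in the IAO basis, at B3LYP-D3(BJ)/def2-SVP. By that yardstick, on average the four forming and breaking bonds stand at 46% of their change in bond order at the transition state. As to where the saddle point lies on the way, the blind forecast that the transition state would be early does not hold: this is a central transition state.

The energy remains. For the convention, the level is ωB97M-V/def2-TZVP//B3LYP-D3(BJ)/def2-SVP in the gas phase and the energies are given in electronic energy, unless something else is named; a barrier is counted from the separated molecules. The calculation arrives at a barrier in electronic energy above the separated molecules at ωB97M-V/def2-TZVP//B3LYP-D3(BJ)/def2-SVP in the gas phase that comes to 2.3 kcal/mol. For the height, the blind forecast of 4.0 kcal/mol for the barrier in electronic energy above the separated molecules at ωB97M-V/def2-TZVP//B3LYP-D3(BJ)/def2-SVP in the gas phase lies 1.7 kcal/mol over the calculated value and counts as a hit.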